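`O[CH:6]=[O:5].C/[CH:8]=[C:2](/C)N`

Which bonds between C8, C6, C2 and O5 have to be made and broken in `O[CH:6]=[O:5].C/[CH:8]=[C:2](/C)N>>C[C@H:8]1[C@H:6](O)[O:5][C@@:2]1(C)N`, and what does the calculation give for the barrier of this step?

In this step a carbon-carbon bond forms, a carbon-oxygen bond forms, a carbon-carbon double bond becomes a single bond and a carbon-oxygen double bond becomes a single bond; the steps of its class, steps that start from two molecules, taken from a public data set and computed anew, all share this pattern of bonds between the same elements. The sorting looks at the changing bonds and at which of them share an atom, at nothing beyond in the molecules; the members hold up to 10 non-hydrogen atoms.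

C8-C6 and C2-O5 have to form, while C2-C8 drops to a single bond and C6-O5 drops to a single bond. One molecule, `[O:5]=[CH:6]O`, is formic acid: its carbon C6 bears one hydrogen and a hydroxyl group and is doubly bonded to O5. The other, `C/[CH:8]=[C:2](/C)N`, is an enamine whose carbon-carbon double bond joins C8 to C2. C8 bears one hydrogen and a methyl group; C2 bears a methyl group and an amino group. The double bond is drawn with its two methyl groups trans. The new bonds link the two double bonds crosswise: C8 bonds to the carbon C6, and C2 bonds to the oxygen O5. The product `C[C@H:8]1[C@H:6](O)[O:5][C@@:2]1(C)N` is an oxetane, with a new four-membered ring of C8, C6, O5 and C2. In this ring C6 carries the hydroxyl group beside its hydrogen, C2 carries the amino and methyl groups, and C8 carries its methyl group beside its hydrogen. All three ring carbons are drawn as stereocentres.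

Barriers from the separated molecules, in electronic energy, in the gas phase, on geometries optimised at B3LYP-D3(BJ)/def2-SVP. This step's barrier reads 30.6 kcal/mol at B3LYP-D3(BJ)/def2-SVP and 31.1 kcal/mol at ωB97M-V/def2-TZVP, a move by +0.5 kcal/mol. Over 193 steps of the class, computed alike, that change has a median of +1.0 kcal/mol; its middle eight tenths run from -0.5 kcal/mol to +3.1 kcal/mol: this step lies inside that span. Here the allowance outweighs the class's median move, +1.0 kcal/mol; for a next step of this class computed alike, add the class's median to its barrier at B3LYP-D3(BJ)/def2-SVP and allow 2.1 kcal/mol either way for the barrier at ωB97M-V/def2-TZVP: in the class itself that held for eight of ten or more of the steps. Taken as it is, this step's barrier at B3LYP-D3(BJ)/def2-SVP misses the one at ωB97M-V/def2-TZVP by 0.5 kcal/mol; with the median added it reads 31.6 kcal/mol and misses by 0.5 kcal/mol: within the allowance. This step belongs to the 193 steps counted.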